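The question is how high the barrier of the step `COc1cccc(/[C:7](=[CH:4]/[CH:2]=[N:1]/C)[CH3:3])c1>>COc1cccc([C:7](/[CH:4]=[CH:2]\[NH:1]C)=[CH2:3])c1` is and what its transition state looks like. The forecaster pictured a cyclic array of C3, C7, C4, C2, N1 and H3 with H3 moving along it from carbon to nitrogen. The forecaster thought the methyl hydrogens would already lie near the lone pair of N1. The step drawn here, read from left to right, is a [1,5] sigmatropic shift of hydrogen from a methyl group, cis to the imine carbon and facing the lone pair of nitrogen, to the nitrogen of a 1-azadiene, giving a dienamine. The drawn structures fix what must change. H3-C3 breaks and H3-N1 forms. C3-C7 rises to a double bond and C7-C4 drops to a single bond. C4-C2 rises to a double bond and C2-N1 drops to a single bond. The methoxyphenyl ring stays on C7 and the methyl group stays on N1.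

The forecaster argued that the main cost should be the stretching of a strong carbon-hydrogen bond inside the array. Nitrogen at the end of the array was expected to help somewhat, since its lone pair would point at the incoming hydrogen. The forecaster judged that the methoxyphenyl ring on C7 would lie outside the transfer path and would lower the barrier only modestly. The forecaster reasoned that the conversion of imine to enamine would be close to thermoneutral or mildly uphill, since the product would gain a conjugated aryl-diene-amine system. The forecaster concluded that the transition state should be central. Both bonds to H3 should be stretched past their equilibrium lengths at that point, with the breaking bond expected to be a little longer than the forming one.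

Now for the calculation. Unless something else is named, an energy here is an electronic energy at ωB97M-V/def2-TZVP on geometries from B3LYP-D3(BJ)/def2-SVP in the gas phase and a barrier is counted from the minimum at the reactant end of the path. The climb comes out as a barrier of 27.9 kcal/mol above the minimum at the reactant end of the path, in electronic energy at ωB97M-V/def2-TZVP//B3LYP-D3(BJ)/def2-SVP in the gas phase. The blind forecast of 33.0 kcal/mol for the barrier in electronic energy above the minimum at the reactant end of the path at ωB97M-V/def2-TZVP//B3LYP-D3(BJ)/def2-SVP in the gas phase lies 5.1 kcal/mol over the calculated value. The path runs in one stage.

The bond to carbon comes next. The optimised structures have H3-C3 at 1.10 Å at the reactant end of the path, and then H3-C3 at 1.41 Å at the transition state. The forecast of 1.40 Å for H3-C3 is 0.01 Å shorter than the calculated value and counts as a hit. On the nitrogen side, the path ends with H3-N1 at 1.02 Å at the product end of the path, and its transition state has H3-N1 at 1.31 Å at the transition state. The forecast of 1.32 Å for H3-N1 is 0.01 Å longer than the calculated value and counts as a hit.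

For the electrons along the path, charges are IAO charges and bond orders are Wiberg bond orders in the IAO basis, at B3LYP-D3(BJ)/def2-SVP. The migrating atom appears as H3 with a charge of 0.17 e at the reactant end of the path, and then H3 with a charge of 0.22 e at the transition state. The carbon it leaves appears as C3 with a charge of -0.40 e at the reactant end of the path, and then C3 with a charge of -0.46 e at the transition state. The nitrogen it reaches appears as N1 with a charge of -0.27 e at the reactant end of the path, and then N1 with a charge of -0.26 e at the transition state.

In the carbon frame, the transition state has a bond order of 1.31 for C3-C7 and a bond order of 1.35 for C4-C2. The bonds drawn double in the reactant stand at a bond order of 1.42 for C7-C4 and a bond order of 1.53 for C2-N1. The two bonds to H3 stand at a bond order of 0.45 for H3-N1 and a bond order of 0.44 for H3-C3. H3-N1 has covered 50% of the way to its product bond order, and H3-C3 has covered 54% of the way to its product bond order. At the transition state, H3-C3 and H3-N1 are about equally far along. The two forming and breaking bonds have made 52% of their change in bond order on average at the transition state. For the look of the transition state as a whole, the blind forecast that the transition state would be central holds: this is a central transition state.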